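Bonds to make and break, read off the drawn step `CC(C)(c1[c:4]c(c(cc1O)[C@H]1CCCC=C1)OC[CH:9]=[CH2:6])C>>C1[C@H](CCCC=1)c1c2OC[CH:9][CH2:6][c:4]2c(c(c1)O)C(C)(C)C`: C6-C4 forms, and that is the one new bond. Nothing breaks outright. C6-C9 turns into a single bond, and in the product C9 carries the unpaired electron. In kind, the step is a six-membered ring closure by an aryl radical on an allyl group.

Now the neighbours. C4 is the radical site on the benzene ring, flanked by the ring carbon carrying the tert-butyl group and the ring carbon carrying the ether oxygen. From that oxygen the chain runs through a methylene to C9 and on to C6, the terminal carbon. The new ring is made up of C4, the oxygen-bearing ring carbon, the oxygen, the methylene, C9 and C6. The hydroxyl group and the cyclohexenyl group sit on other ring positions, neither of them next to C4.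

Note for the reference values: the computed reactant has C6-C9 at 1.32 Å at the reactant end. How close do C6 and C4 come at the saddle point, and how much has C6-C9 stretched there? The optimised structure shows C6-C4 of length 2.26 Å at the saddle point and C6-C9 measuring 1.35 Å at the saddle point. Set beside those, the computation gives C6-C4 measuring 1.53 Å in the path's last minimum and C6-C9 measuring 1.49 Å at the path's product end.

How high is the climb, and where does the step end? For the energies: the zero is the path's first minimum, with gas-phase electronic energy. Behind structures and energies stands OrbMol v2, a neural network potential. The calculation gives this step a 9.6 kcal/mol barrier. The ring closure comes with a -25.5 kcal/mol reaction energy, between the two end minima. One starting conformer lies behind the barrier. The potential mimics ωB97M-V with def2-TZVPD.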